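Trust nothing that the drawing does not show. In `C/[N+:4]([O-:1])=[CH:7]/C1CC1` the nitrogen N4 carries a methyl group and the formally negative oxygen O1, and N4 is doubly bonded to C7, which bears a hydrogen and a cyclopropyl ring. In `CCOC[C:3]#[CH:6]` the triple bond joins C3, which bears an ethoxymethyl group, to C6, which bears a hydrogen. One alkyne carbon has a substituent, the other has none. The whole step as drawn is `C/[N+:4]([O-:1])=[CH:7]/C1CC1.CCOC[C:3]#[CH:6]>>CCOC[C:3]1=[CH:6][O:1][N:4](C)[C@@H:7]1C1CC1`. The step drawn here, read from left to right, is a 1,3-dipolar cycloaddition of a nitrone to an alkyne.

Two bonds form in it: C7-C3 and O1-C6. C7-N4 drops to a single bond and C3-C6 drops to a double bond. The product, `CCOC[C:3]1=[CH:6][O:1][N:4](C)[C@@H:7]1C1CC1`, has a ring of five atoms. Walking round that ring from C3 gives C6, O1, N4 and C7, and then C3 again. The methyl group stays on N4, the cyclopropyl ring on C7, and the ethoxymethyl group on C3. The formal charges on N4 and O1 are gone in the drawn product, and C7 is drawn as a stereocentre there.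

Any figure needs its terms stated. Unless something else is named, barriers are counted from the complex of the two partners and given in electronic energy, in the gas phase, at B3LYP-D3(BJ)/def2-SVP. By bond order is meant the Wiberg bond order in the IAO basis, by charge the IAO charge.

The atoms to watch are C7 and C3 on one side, O1 and C6 on the other. How far apart do those pairs stand near the start of the stretch in which the bonds change? 4% of the way along the stretch of the path in which the bonds change, the electronic energy at B3LYP-D3(BJ)/def2-SVP in the gas phase lies 7.1 kcal/mol above the complex of the two partners; C7-C3 measures 2.67 Å (bond order 0.06), O1-C6 measures 2.44 Å (0.08).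

Where, then, does the transition state lie on that stretch? The transition state is reached at 41% of the stretch of the path in which the bonds change.

How high is that saddle point? The climb comes out as a barrier of 14.8 kcal/mol above the complex of the two partners, in electronic energy at B3LYP-D3(BJ)/def2-SVP in the gas phase. Right beside it stands a barrier of 17.9 kcal/mol above the complex of the two partners, in electronic energy at ωB97M-V/def2-TZVP//B3LYP-D3(BJ)/def2-SVP in the gas phase.

How much of their change in bond order have C7-C3 and O1-C6 made at that point? The two forming bonds have made 31% of their change in bond order at the transition state, on average: by that measure (under 40% early, over 60% late) it is early; where it lies on the way, in per cent of the stretch, is another measure. The path has a single stage.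

A sceptic also asks for the same atoms beyond the saddle point. What do C7-C3 and O1-C6 measure there? 49% of the way along the stretch of the path in which the bonds change, the electronic energy at B3LYP-D3(BJ)/def2-SVP in the gas phase lies 13.7 kcal/mol above the complex of the two partners; C7-C3 measures 2.14 Å (bond order 0.43), O1-C6 measures 1.96 Å (0.47). From the point at 49% of that stretch the energy has 56.3 kcal/mol yet to fall to the minimum at the product end of the path. The calculation finds a reaction energy that comes to -42.6 kcal/mol between the minima at the two ends of the path, in electronic energy at B3LYP-D3(BJ)/def2-SVP in the gas phase.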